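`FC(F)(F)[C@@H:6]1[CH:4]=[CH:8][CH:5]=[CH:1]1>>FC(F)(F)[C:6]1=[CH:4][CH:8]=[CH:5][CH2:1]1`

`COC(=O)[C@H:6]1[CH:4]=[CH:8][CH:5]=[CH:1]1>>COC(=O)[C:6]1=[CH:4][CH:8]=[CH:5][CH2:1]1`

The two reactions drawn here belong to one class: read from left to right, each is a [1,5]-sigmatropic hydrogen shift.

One group separates the two reactions: the trifluoromethyl member carries a trifluoromethyl group on C6 where the methoxycarbonyl member carries a methoxycarbonyl group. Each reactant is a cyclopentadiene, a five-membered carbon ring with two double bonds. In both, C6 is the saturated ring carbon: it bears H6 and the group and is bonded to C4 and C1, and the double bonds are drawn at C4-C8 and C5-C1. In both members the C6-H6 bond breaks and the H6-C1 bond forms. C6-C4 and C8-C5 each rise to a double bond, while C4-C8 and C5-C1 each drop to a single bond. The changed group stands directly on C6, an atom that loses its bond to H6. Each product is again a cyclopentadiene: C1 is its methylene carbon, holding the former H6, and the group stands on C6, a carbon of the C6-C4 double bond, next to that methylene.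

One set of geometries, from B3LYP-D3(BJ)/def2-SVP, serves both kinds of energy, and the harmonic frequencies come from there too; the two barriers have one kind of zero: the reactant at its lowest located minimum; at 1.0 kcal/mol or less a gap counts as too close to call; all barriers here come from one level, B3LYP-D3(BJ)/def2-SVP, in the gas phase; a free energy here means 298.15 K and an ideal gas at 1 atm for every molecule.

The trifluoromethyl member comes to a barrier of 27.1 kcal/mol in electronic energy, the methoxycarbonyl member to one of 21.2 kcal/mol: the two lie 5.9 kcal/mol apart, and the methoxycarbonyl member has the lower barrier.

In free energy the barrier is 24.7 kcal/mol for the trifluoromethyl member and 20.0 kcal/mol for the methoxycarbonyl member, a gap of 4.7 kcal/mol with the methoxycarbonyl member as the lower.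

The change from electronic energy to free energy moves the trifluoromethyl member's barrier by -2.4 kcal/mol and the methoxycarbonyl member's by -1.2 kcal/mol; the gap, the methoxycarbonyl member's barrier less the trifluoromethyl member's, goes from -5.9 kcal/mol to -4.7 kcal/mol: a move of 1.2 kcal/mol.

Over 146 counted pairs, made of 105 reactions of this class, barriers move by 1.7 kcal/mol in the median, gaps by 0.3 kcal/mol, each taken without its sign; in eight of ten pairs the gap moves by 0.8 kcal/mol at most; 58 of the pairs have a gap that is called in electronic energy: in free energy the order is kept in 53 of these, turned round in none and too close to call in 5; this pair is among those counted.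

With a further pair of the class in view, the gap in free energy is estimated as the gap in electronic energy, plus or minus 0.8 kcal/mol in eight cases of ten; a single barrier is another matter: its median move, 1.7 kcal/mol, is at least twice the gap's, 0.3 kcal/mol; these numbers are on the change of the kind of energy alone, not on how true the harmonic treatment is.

With 1.2 kcal/mol, the move of this pair's gap lies beyond the 0.8 kcal/mol that eight of ten keep; and the order stands: the lower barrier is the methoxycarbonyl member's in electronic energy and in free energy.

How often such an estimate holds was counted on some computed cases of the class; for further cases it may hold less often.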